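How far along its path does the saddle point of this step lie, how does that go with the reaction energy, and where does the step stand among others of its class?

The groups at the reacting atoms can be read off the reaction as drawn, `[NH:3]=[NH+:4][NH-:1].C[C:9]#[CH:8]>>C[C:9]1=[CH:8][NH:3][NH:4][NH:1]1`. In the three-nitrogen chain `[NH:3]=[NH+:4][NH-:1]`, each of N3, N4 and N1 carries one hydrogen, and none of them carries a carbon group. N3 stands at one end of the chain, is doubly bonded to N4 and has no formal charge. N4 is the central atom and carries the positive formal charge. N1 stands at the other end, is singly bonded to N4 and carries the negative formal charge. In the alkyne `C[C:9]#[CH:8]`, C8 bears one hydrogen and C9 bears a methyl group. That methyl group is the one substituent other than hydrogen on any of the reacting atoms, and it stands next to C8 across the triple bond.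

As drawn, from left to right, this step is a 1,3-dipolar cycloaddition of an azimine to an alkyne.

The step joins the two ends of the nitrogen chain to the two alkyne carbons. N3 goes to C8, the carbon with the hydrogen, and N3-C8 is a new bond. N1 goes to C9, the carbon with the methyl group, and N1-C9 is a new bond. Two bonds thus form in the same step, and as drawn none breaks. N3-N4 drops to a single bond. C8-C9 drops to a double bond. N4-N1 is drawn as a single bond in both the reactant and the product.

The product `C[C:9]1=[CH:8][NH:3][NH:4][NH:1]1` has a five-membered ring, which runs C9, C8, N3, N4, N1 and back to C9. It carries no formal charges. The hydrogen on C8 and the methyl group on C9 stay where they are drawn, and N3, N4 and N1 each keep their one hydrogen. At the saddle point, the reacting atoms form a ring of five atoms.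

A bond's progress is the share made of its change in Wiberg bond order from end to end of the path; the energies, electronic, in the gas phase, at B3LYP-D3(BJ)/def2-SVP, count from the complex of the two partners. This step's barrier is 18.3 kcal/mol and its reaction energy -45.9 kcal/mol. The saddle point in numbers: N3-C8 2.13 Å (bond order 0.38) and N1-C9 2.17 Å (bond order 0.35). At the saddle point the two forming bonds have come 34% of their way on the mean; its class, 158 steps computed alike, has a median of 30%, with eight of ten from 28% to 32%: this step lies over the upper end of that span. Cut in two at their median reaction energy, -51.5 kcal/mol, these steps part so: the more downhill half has its saddle points at a median of 29%, the other half at 30%: in this class the two halves do not part clearly; this step is of the less downhill half. Over 87 classes computed alike the classes' saddle points lie at a median of 27% in the most downhill third of the classes, by their median reaction energies (-107.9 kcal/mol to -31.5 kcal/mol), of 39% in the middle third and of 51% in the third at the uphill end (-9.5 kcal/mol to +39.7 kcal/mol); this step's class, at -51.5 kcal/mol, stands in the first third; for related steps textbooks know this direction, the more downhill the earlier the saddle point, as the Hammond postulate.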